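The question is how high the barrier of the step `C=[C:4](/[CH:1]=[CH:6]\[NH2:5])[CH:7](C)O>>C[CH2:7]O.[H]/[N:5]=[CH:6]/[CH:1]=[C:4]=C` stands and what its transition state looks like.

The forecaster could see the structures, the changing bonds, the level and the medium, but it could see no number of the calculation. In `C=[C:4](/[CH:1]=[CH:6]\[NH2:5])[CH:7](C)O`, C4 carries a terminal methylene group by a double bond and is joined to C1 and to C7. C7 bears a methyl group and a hydroxyl group. N5 is an amino nitrogen on C6, and C6 is double-bonded to C1. The atoms H5, N5, C6, C1, C4 and C7 close a ring of six atoms at the transition state. C7-H5 forms, while N5-H5 and C7-C4 break. N5-C6 rises to a double bond, C1-C6 drops to a single bond and C4-C1 rises to a double bond. The products are `CCO` and `[H]/N=C/C=C=C`.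

From these structures the forecaster mistook the step for a retro-ene fragmentation, though the hydrogen goes to the saturated carbon C7 and not to a double bond, which makes the step a conjugate elimination. It expected the hydrogen transfer to be costly because a strong sigma bond to carbon had to break in the same step. The forecaster thought that a weaker and more polar nitrogen-hydrogen bond would ease the process, and that the nitrogen lone pair pushing electron density into the diene would ease it too. Against that, the forecaster argued that a cumulated allene product would be less stable than an ordinary diene. It reasoned that the step was likely endothermic. The forecaster thought the hydroxyl and methyl groups on C7 would stabilise the developing partial charge at C7 and lower the barrier. The forecaster concluded that these factors would balance at one definite barrier. It reasoned that an endothermic step would have a late transition state. It expected C7-C4 to be long there and N5-H5 to be clearly stretched.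

Now to the energy. Barriers are counted from the minimum at the reactant end of the path; unless something else is named they are given in electronic energy, in the gas phase, at M06-2X/def2-TZVP//B3LYP-D3(BJ)/def2-SVP. For this step the calculation gives a barrier of 82.1 kcal/mol in electronic energy above the minimum at the reactant end of the path at M06-2X/def2-TZVP//B3LYP-D3(BJ)/def2-SVP in the gas phase. The blind forecast of 44.0 kcal/mol for the barrier in electronic energy above the minimum at the reactant end of the path at M06-2X/def2-TZVP//B3LYP-D3(BJ)/def2-SVP in the gas phase was 38.1 kcal/mol too low. The overall energy change comes out as a reaction energy of 31.4 kcal/mol in electronic energy between the minima at the two ends of the path at M06-2X/def2-TZVP//B3LYP-D3(BJ)/def2-SVP in the gas phase.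

The geometry comes next, starting at the bond that gives up the hydrogen. The path starts with N5-H5 measuring 1.02 Å at the reactant end of the path, and the transition state has N5-H5 measuring 1.29 Å at the transition state. The forecast of 1.30 Å for N5-H5 was 0.01 Å too long, which counts as a hit. For the breaking carbon-carbon bond, the path starts with C7-C4 measuring 1.53 Å at the reactant end of the path, and the transition state has C7-C4 measuring 2.32 Å at the transition state. The forecast of 2.15 Å for C7-C4 was 0.17 Å too short. The new bond to the hydrogen shows C7-H5 measuring 1.41 Å, and the path ends with C7-H5 measuring 1.11 Å at the product end of the path.

The remaining question is the look of the transition state. By bond order is meant the Wiberg bond order in the IAO basis, by charge the IAO charge, at B3LYP-D3(BJ)/def2-SVP. The three forming and breaking bonds show a bond order of 0.40 for C7-H5 at the transition state, a bond order of 0.47 for N5-H5 and a bond order of 0.29 for C7-C4. The bond order of N5-H5 at the transition state, 0.47, is larger than that of C7-C4, 0.29. Along the chain between them the calculation has a bond order of 1.49 for N5-C6 at the transition state, a bond order of 1.36 for C1-C6 and a bond order of 1.45 for C4-C1. The motion across the barrier comes with a single imaginary frequency of 1678i cm-1. Of the stretching of the three forming and breaking bonds in the imaginary mode, C7-H5 makes up 51%, while of the stretching of the three forming and breaking bonds in the imaginary mode, N5-H5 makes up 49%. In terms of progress, C7-H5 stands at 43% of its change in bond order at the transition state, and N5-H5 stands at 47% of its change in bond order. C7-C4 stands at 70% of its change in bond order. On average the three forming and breaking bonds stand at 53% of their change in bond order, with a synchronicity of 0.84 at the transition state. The path has a single stage. The blind forecast that the transition state would be late does not hold: the transition state is central.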